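`C[CH:4]=[N+:8]=[N-:7].O=S(=O)(c1ccc(Cl)cc1)[C:9]#[N:6]>>C[C@@H:4]1[N:8]=[N:7][N:6]=[C:9]1S(=O)(=O)c1ccc(Cl)cc1`

`CC(=O)[CH:4]=[N+:8]=[N-:7].O=S(=O)(c1ccc(Cl)cc1)[C:9]#[N:6]>>CC(=O)[C@@H:4]1[N:8]=[N:7][N:6]=[C:9]1S(=O)(=O)c1ccc(Cl)cc1`

The two reactions shown share their class: either one, taken from left to right as drawn, is a 1,3-dipolar cycloaddition of a diazo compound to a cyano group.

The single change between the two structures is the group on C4: a methyl group in the methyl member, an acetyl group in the acetyl member. On the left-hand side of each reaction stand two separate molecules. One is the diazo compound, a chain of C4, N8 and N7 with a double bond C4-N8, a double bond N8-N7, a formal plus charge on N8 and a formal minus charge on N7. The other is the same in both members: a sulfonyl cyanide, with C9 triple-bonded to N6 and attached to the sulfur of a sulfonyl group that bears a chlorophenyl ring. On the right-hand side stands one molecule with a ring of five atoms: C4, N8, N7, N6 and C9. Two bonds are new there: C4-C9 and N7-N6. C4-N8 drops to a single bond, and C9-N6 is drawn double in place of triple. No bond is drawn as gone, and the formal charges on N8 and N7 are absent. The changed group is attached directly to C4 on both sides, and so it sits on an atom whose bonds change. On the left C4 is the diazo carbon; on the right it is the ring carbon between N8 and C9. In the acetyl member the carbonyl carbon is the atom bound to C4, and the carbonyl oxygen and the acetyl methyl lie one bond further off.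

Reaction energies are ranked with their signs, the more negative being the lower, and not ranked at 1.0 kcal/mol or less apart; right-hand side less left-hand side, taken between the separate, relaxed molecules of the two sides: that is either member's reaction energy; only the medium changes; the reaction energies stay electronic and at B3LYP-D3(BJ)/def2-SVP; the structures of reactants and products were optimised once, in the gas phase, and both media use them.

The methyl member's reaction energy in the gas phase amounts to -25.9 kcal/mol, the acetyl member's to -13.3 kcal/mol: the methyl member is lower in reaction energy by 12.6 kcal/mol.

The reaction energies in a conductor-like polarizable continuum model of toluene are -26.5 kcal/mol (the methyl member) and -12.6 kcal/mol (the acetyl member): a difference of 13.9 kcal/mol, and the methyl member lies lower.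

Run the acetyl member's reaction forwards and the methyl member's backwards, on paper: the energy of that exchange is the acetyl member's reaction energy less the methyl member's.

On going from the gas phase to the conductor-like model of toluene the reaction energy of the methyl member shifts by -0.6 kcal/mol, the one of the acetyl member by +0.7 kcal/mol: the difference goes from +12.6 kcal/mol to +13.9 kcal/mol, a change of 1.3 kcal/mol.

In this class, where 47 pairs of 39 reactions are counted, a reaction energy shifts by 0.8 kcal/mol in the median, a difference by 0.5 kcal/mol (sizes only); eight in ten differences change by 1.3 kcal/mol at most; a lower member is named in the gas phase in 38 pairs; in the conductor-like model of toluene that member stays lower in 29, gives way in none, and the call is too close in 9; this pair is part of that count.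

On a further pair from this class, carry the difference in the gas phase over unchanged; eight times out of ten the difference in the conductor-like model of toluene lies within 1.3 kcal/mol of that; the ranking is kept in 29 of 38 ranked pairs; for a single reaction energy the median shift is 0.8 kcal/mol, above the difference's 0.5 kcal/mol yet under two times that; the counts compare one setting with the other and give no verdict on the continuum model.

Held against that rule, this pair's difference changes by 1.3 kcal/mol, within the rule's 1.3 kcal/mol; the methyl member stays the lower member, in the gas phase and in the conductor-like model of toluene.

How often such an estimate holds was counted on some computed cases of the class; for further cases it may hold less often.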